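Start with the groups that sit on the reacting atoms of this step: `CC(=O)OC[C:1]([N-:4][N+:3]#[C:9]C)=[O:7]>>CC(=O)OC[c:1]1[n:4][n:3][c:9](C)[o:7]1`. The step drawn here, read from left to right, is a ring closure of an N-acyl nitrile imine to a 1,3,4-oxadiazole. On the left you have one molecule, `C[C:9]#[N+:3][N-:4][C:1](=[O:7])COC(C)=O`, the N-acyl nitrile imine, and on the right you have one molecule, `CC(=O)OC[c:1]1[n:4][n:3][c:9](C)[o:7]1`, the oxadiazole, a five-membered ring. What sits on C9? A methyl group, and as drawn, C9 is tied to N3 by a triple bond. What sits on C1? A methylene group that carries the acetate ester, and C1 is also the carbonyl carbon, with O7 as its carbonyl oxygen. Where are the formal charges? N3 bears the positive one and N4 the negative one, and the product is drawn with neither. Which bond is new on the product side? C9-O7 forms, and this new bond closes the ring. Which bond is gone? None: the drawing breaks no connection between two atoms, and the changes elsewhere are changes of bond type. Write the ring with localised bonds and you can read them off. C1-O7 drops to a single bond. N4-C1 rises to a double bond. C9-N3, a triple bond on the left, is a double bond on the right. The geometries, the harmonic frequencies and the energies all come from one level, B3LYP-D3(BJ)/def2-SVP in the gas phase; both reaction energies are differences between the reactant and the product, each at its lowest located minimum, product side less reactant side; the class is one in which one molecule becomes another; 298.15 K, every species an ideal gas at 1 atm. The electronic reaction energy of this step, -29.4 kcal/mol, becomes -26.4 kcal/mol in free energy: the correction amounts to +3.0 kcal/mol. The correction splits into +0.9 kcal/mol from zero-point energy and thermal enthalpy and +2.1 kcal/mol from the entropy term. For the 14,077 computed steps of whatever class in which one molecule becomes another, the largest with 26 non-hydrogen atoms, 0.0 kcal/mol is the median correction, and from -1.7 kcal/mol to +2.8 kcal/mol lie four in five; a step of an unknown class can go by its electronic reaction energy alone, give or take 2.8 kcal/mol. Among 134 counted steps of this class the median correction is +3.7 kcal/mol; +3.3 kcal/mol to +4.4 kcal/mol holds four in five; this step's own correction lies under that range. The reaction energy in free energy of a further step of this class is estimated by its electronic reaction energy plus 3.7 kcal/mol, the margin being 0.7 kcal/mol (how far that range reaches from its median); a margin here is on the correction alone, not on the reaction energy's own accuracy. On this step the coarser rule adds nothing: -29.4 kcal/mol against -26.4 kcal/mol computed, 3.0 kcal/mol apart, outside the coarser rule's margin of 2.8 kcal/mol. The class's rule, worked likewise: -29.4 kcal/mol plus 3.7 kcal/mol gives -25.7 kcal/mol, 0.7 kcal/mol from the computed -26.4 kcal/mol, inside the class's margin of 0.7 kcal/mol; the nearer estimate is the class's; a step beyond the end of the class's range that lies nearer the median can still lie inside the class's margin, which is that range's longer side. B3LYP-D3(BJ)/def2-SVP puts this step's electronic reaction energy too high: on the same geometries ωB97M-V/def2-TZVP gives -37.8 kcal/mol.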